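`C[C@H:8]1C[N:4]1CC#N`

A methyl group on C8 and a cyanomethyl group on N4 sit at the reacting atoms of `C[C@H:8]1C[N:4]1CC#N>>C[C-:8]1C[NH+:4]1CC#N`. A hydrogen-nitrogen bond forms and a carbon-hydrogen bond breaks: this pattern the step shares with the other members of its class, steps that start from one molecule, all from two public data sets, all recomputed alike. Membership goes by the changing bonds and by which of them share an atom, not by what else the molecule bears; the largest member has 9 non-hydrogen atoms.

What is the reactant? It is a neutral aziridine, a saturated ring of three atoms, one nitrogen and two carbons, with one stereocentre.

What surrounds each reacting atom? C8 is the stereocentre: it bears H8, the methyl group, the ring methylene and N4. N4 is a neutral tertiary nitrogen bonded to three carbons: C8, the same ring methylene and the methylene of the cyanomethyl group. That methylene links N4 to the cyano group. N4 carries no hydrogen in the reactant.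

Between which atoms does the hydrogen change partner? C8 and N4 are neighbours in the ring, so H8 passes from one ring atom to the atom bonded to it. The C8-H8 bond breaks and the N4-H8 bond forms in the same step.

What is new in the product? N4 now has four bonds, one of them to the former H8, and a formal positive charge. C8 now has three bonds, a formal negative charge and no stereo mark.

Geometries from B3LYP-D3(BJ)/def2-SVP; on them electronic energies in the gas phase, barriers from the minimum at the reactant end of the path.

The barrier of this step: 79.2 kcal/mol at B3LYP/def2-SVP; 79.1 kcal/mol at B3LYP-D3(BJ)/def2-SVP; the move, -0.1 kcal/mol. Its class, 223 steps computed alike, has a median of -0.2 kcal/mol for that change, with eight of ten from -0.6 kcal/mol to +0.2 kcal/mol: this step lies inside that span. In the median the class hardly moves, by -0.2 kcal/mol: what matters is the allowance; what carries over to a next step computed alike is the barrier at B3LYP/def2-SVP plus the class's median, with an allowance of 0.4 kcal/mol, as an estimate of the barrier at B3LYP-D3(BJ)/def2-SVP: eight of ten or more of the counted steps lay inside. Taken as it is, this step's barrier at B3LYP/def2-SVP misses the one at B3LYP-D3(BJ)/def2-SVP by 0.1 kcal/mol; the sum with the median, 79.0 kcal/mol, is 0.1 kcal/mol off, within the allowance. The 223 steps counted include this step.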